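`CO[c:2]1o[cH:7][cH:8][cH:6]1.C1COC([CH:1]=[O:9])O1`

One position varies in this series, the group on C2, and four groups are tried there: methoxy, methylthio, bromo and chloro. A sceptic asks at the outset what the reaction actually does, and a drawing can settle that. For the methoxy member it is drawn as `CO[c:2]1o[cH:7][cH:8][cH:6]1.C1COC([CH:1]=[O:9])O1>>CO[C@:2]12O[C@H:7]([CH:8]=[CH:6]1)[O:9][C@H:1]2C1OCCO1`. The aldehyde `[O:9]=[CH:1]C1OCCO1` is the same in all four members, and the ring partner is in turn `CO[c:2]1[cH:6][cH:8][cH:7]o1`, `CS[c:2]1[cH:6][cH:8][cH:7]o1`, `Br[c:2]1[cH:6][cH:8][cH:7]o1` and `Cl[c:2]1[cH:6][cH:8][cH:7]o1`. Two bonds form, C2-C1 and C7-O9. C2 and C7 are the two ring carbons beside the ring oxygen, while C1 and O9 are the two atoms of the aldehyde's carbon-oxygen double bond. C6-C8 rises to a double bond. C2-C6 drops to a single bond, as does C8-C7, and C1-O9 drops to a single bond too. At the transition state the reacting atoms form a ring of six atoms.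

What differs, then, and where does it stand? The varied group is bonded directly to C2, one of the carbons that takes a new bond. As drawn, the members fall into two groups: in the methoxy and methylthio members an oxygen or a sulfur joins C2 to a methyl group, and in the bromo and chloro members a single halogen atom stands on C2. Two questions are open. How high is the barrier in each member, and does any other quantity change along with it?

A barrier means nothing until its terms are fixed: here the level is ωB97M-V/def2-TZVP//B3LYP-D3(BJ)/def2-SVP in the gas phase, energies are told in electronic energy and a barrier is measured from the separated molecules, save where something else is named. Each member's transition state is the exo one; the endo paths are not compared here. Within the group that joins C2 through oxygen or sulfur, the barrier in electronic energy above the separated molecules at ωB97M-V/def2-TZVP//B3LYP-D3(BJ)/def2-SVP in the gas phase for the methoxy member, 21.6 kcal/mol, and that for the methylthio member, 22.1 kcal/mol, are about the same. Within the group with a halogen on C2, the barrier in electronic energy above the separated molecules at ωB97M-V/def2-TZVP//B3LYP-D3(BJ)/def2-SVP in the gas phase for the bromo member, 20.9 kcal/mol, and that for the chloro member, 21.1 kcal/mol, are about the same. How wide is the whole spread? The four barriers span a range of 1.2 kcal/mol between the lowest and the highest value of the barrier in electronic energy above the separated molecules at ωB97M-V/def2-TZVP//B3LYP-D3(BJ)/def2-SVP in the gas phase in the series.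

Does the energy of the whole step change from member to member along with the barrier? In rising order of the reaction energy in electronic energy between the separate, relaxed molecules of the two sides at ωB97M-V/def2-TZVP//B3LYP-D3(BJ)/def2-SVP in the gas phase: the methoxy member, -4.8 kcal/mol, and the bromo member, -3.9 kcal/mol, and the chloro member, -3.8 kcal/mol, about the same; the methylthio member, -1.3 kcal/mol.

Next comes the transition state itself, and a sceptic wants the terms fixed here as well: charges are IAO charges and bond orders are Wiberg bond orders in the IAO basis, at B3LYP-D3(BJ)/def2-SVP. Where on the path does it stand? In the calculation, the transition state is central in all four members. How far have the new bonds come, taken on average? On average the two forming bonds stand at 50% of their change in bond order at the transition state of the methoxy member, and on average the two forming bonds stand at 51% of their change in bond order at the transition state of the methylthio member. For the halogens, on average the two forming bonds stand at 49% of their change in bond order at the transition state of the bromo member, and on average the two forming bonds stand at 49% of their change in bond order at the transition state of the chloro member.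

Which of the two new bonds has come further within a member? C2-C1 is further along than C7-O9 at the transition state of the methoxy member. Among the halogens, C2-C1 is further along than C7-O9 at the transition state of the bromo member, and at the transition state of the chloro member, C2-C1 is further along than C7-O9.

How evenly do the two bonds change? The optimised structures show a synchronicity of 0.80 at the transition state of the methoxy member and a synchronicity of 0.81 at the transition state of the methylthio member. The two halogen cases have a synchronicity of 0.78 at the transition state of the bromo member and a synchronicity of 0.77 at the transition state of the chloro member.

One quantity remains at the atom that bears the group: what charge does C2 carry? In rising order of the charge on C2 at the transition state: the methylthio member, 0.05 e; the bromo member, 0.09 e; the chloro member, 0.14 e; the methoxy member, 0.35 e.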